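`CC(C)(C(F)(F)F)[C:2]#[CH:5].C1CO[BH:7]O1>>CC(C)(C(F)(F)F)[C:2](=[CH2:5])[B:7]1OCCO1`

`CC(C)(C1CC1)[C:2]#[CH:5].C1CO[BH:7]O1>>CC(C)(C1CC1)[C:2](=[CH2:5])[B:7]1OCCO1`

The pair shown is made of two reactions of a single class: each time, from left to right as drawn, a hydroboration of an alkyne by a free monomeric borane, boron and hydrogen adding to one side over four centres.

Both the trifluoromethyl member and the cyclopropyl member have the same borane on the left-hand side: a five-membered ring of boron, two oxygens and two carbons, with one hydrogen on the boron. In the labels, that boron is B7; its hydrogen, itself unlabelled, is called H7 here. Beside the borane, each member has a terminal alkyne, with C2 and C5 joined by the triple bond and C5 carrying a hydrogen of its own. The right-hand side of each member is one molecule, an alkene with a methylene end at C5 and the boron ring on C2. Same bond changes for both members: the new bonds are C2-B7 and C5-H7, B7-H7 is lost, and C2-C5 drops from a triple to a double bond. The one changed group is a trifluoromethyl group in the trifluoromethyl member and a cyclopropyl group in the cyclopropyl member. On both sides of each reaction it sits further off, on the unlabelled carbon that is bonded to C2 and also holds two methyl groups. That puts it one carbon away from C2, on no atom whose bonds change but on a neighbour of one.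

Either member's reaction energy is a difference between the separate, relaxed molecules of the two sides: right-hand side less left-hand side; lower means more negative or less positive, and a lower member is named only where the two differ by more than 1.0 kcal/mol; reactants and products keep the structures optimised at B3LYP-D3(BJ)/def2-SVP, where their harmonic frequencies are computed as well; the four reaction energies are computed at B3LYP-D3(BJ)/def2-SVP for the gas phase; each free energy is that of ideal gases at 1 atm and 298.15 K; where two molecules become one, the free motion of two is traded for vibration in one, and the entropy so lost puts the reaction energy in free energy above the electronic one.

The trifluoromethyl member's reaction energy in electronic energy amounts to -52.3 kcal/mol, the cyclopropyl member's to -49.1 kcal/mol; the trifluoromethyl member's reaction energy is the lower of the two, by 3.2 kcal/mol.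

The reaction energies in free energy are -36.0 kcal/mol (the trifluoromethyl member) and -32.9 kcal/mol (the cyclopropyl member); the difference comes to 3.1 kcal/mol, and the lower value belongs to the trifluoromethyl member.

On paper, the cyclopropyl member's reaction forwards and the trifluoromethyl member's backwards add up to an exchange, whose energy is the cyclopropyl member's reaction energy less the trifluoromethyl member's.

On going from electronic energy to free energy the reaction energy of the trifluoromethyl member shifts by +16.3 kcal/mol, the one of the cyclopropyl member by +16.2 kcal/mol: the difference goes from +3.2 kcal/mol to +3.1 kcal/mol, a change of 0.1 kcal/mol.

From 68 reactions of this class 90 pairs were formed and counted: a reaction energy shifts by 15.7 kcal/mol in the median, a difference by 0.4 kcal/mol (sizes only); eight in ten differences change by 0.8 kcal/mol at most; of 57 pairs with a lower member in electronic energy, that member is still the lower in free energy in 54, the other one in none, and the call is too close in 3; this pair was itself counted for the class.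

If a pair is a new one of this class, carry the difference in electronic energy over unchanged; eight times out of ten the difference in free energy lies within 0.8 kcal/mol of that; in 54 of the 57 ranked pairs the lower member stays the same; one reaction energy alone shifts by 15.7 kcal/mol in the median, at least double the 0.4 kcal/mol of a difference; what is measured is the change of the kind of energy, not the error of the harmonic treatment.

The rule, applied to this pair, misses by 0.1 kcal/mol, within the 0.8 kcal/mol allowed; the ranking is the same both times: the trifluoromethyl member lies lower in electronic energy and in free energy.

How often such an estimate holds was counted on some computed cases of the class; for further cases it may hold less often.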